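The bonds to be made and broken can be read from the reaction as drawn: `C[C:6]#[N+:8][O-:1].c1ccc([C:3](c2ccccc2)=[S:5])cc1>>C[C:6]1=[N:8][O:1][C:3](c2ccccc2)(c2ccccc2)[S:5]1`. The step drawn here, read from left to right, is a 1,3-dipolar cycloaddition of a nitrile oxide to a thiocarbonyl group. Two bonds are new on the product side, C6-S5 and O1-C3, and each joins an atom of one reactant to an atom of the other. The first reactant, `C[C:6]#[N+:8][O-:1]`, offers three reacting atoms in a row: C6, which carries a methyl group, is triple-bonded to N8, and N8 is singly bonded to O1. N8 bears a formal positive charge and O1 a formal negative charge. The second reactant, `[S:5]=[C:3](c1ccccc1)c1ccccc1`, offers two reacting atoms: C3, which carries two phenyl groups, and S5, joined to C3 by a double bond. The product, `C[C:6]1=[N:8][O:1][C:3](c2ccccc2)(c2ccccc2)[S:5]1`, is a single neutral molecule with a five-membered ring, in which C6 is bonded to N8, N8 to O1, O1 to C3, C3 to S5 and S5 to C6. In this ring S5-C3 drops to a single bond, and C6-N8 is drawn as a double bond where the reactant has a triple bond. No pair of atoms bonded on the left is parted on the right: what is gone is one bond of each of these two multiple links. The formal charges on N8 and O1 are absent from the product. C3 has three neighbours on the left and four on the right, C6 two and three, while S5 and O1 each have one and two. Each reaction energy is the difference between the separate, relaxed molecules of the two sides: what the product side has, less what the reactant side has; the class is one in which two molecules become one; everything here is at B3LYP-D3(BJ)/def2-SVP in the gas phase, the geometries and harmonic frequencies too; 298.15 K, every species an ideal gas at 1 atm. In electronic energy the reaction energy is -33.6 kcal/mol, in free energy -19.1 kcal/mol: this step's correction comes to +14.5 kcal/mol. By itself the entropy term is +13.1 kcal/mol: of two molecules' translation and rotation only one molecule's is left in the product; the rest of the correction, +1.4 kcal/mol, is zero-point energy and thermal enthalpy. Class aside, over 22,021 computed steps in which two molecules become one, none larger than 28 non-hydrogen atoms, around a median of +18.1 kcal/mol, four in five of the corrections lie from +16.1 kcal/mol to +19.7 kcal/mol; where no class is known, add 18.1 kcal/mol to the electronic reaction energy and keep a margin of 2.0 kcal/mol. That margin comes from the classes counted, most of them cycloadditions, and does not hold for every class: many steps that join two molecules add only about 15 kcal/mol. Among 71 counted steps of this class the median correction is +16.5 kcal/mol; +15.3 kcal/mol to +18.0 kcal/mol holds four in five; the step told here stands under that range. With the class known, add 16.5 kcal/mol to a further step's electronic reaction energy to get the one in free energy, with a margin of 1.5 kcal/mol, as far as that range reaches from the median; the two margins come from how far the corrections scatter; the error of the level itself is in neither. On this step the coarser rule gives -15.5 kcal/mol against -19.1 kcal/mol computed: 3.6 kcal/mol apart, outside the coarser rule's margin of 2.0 kcal/mol. With the class known, -33.6 kcal/mol plus 16.5 kcal/mol comes to -17.1 kcal/mol, which leaves 2.0 kcal/mol to the computed -19.1 kcal/mol, outside the class's margin of 1.5 kcal/mol; on this step the class's rule is the closer of the two. This step's electronic reaction energy is better taken from ωB97M-V/def2-TZVP, which on the same geometries gives -42.4 kcal/mol.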